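Notes on one cycloaddition step. What the forecaster could see: the two structures, the bonds that change, the level and the medium. What it could not see: any number from the calculation.

The step as drawn: `[CH:6]#[N+:2][CH2-:5].COC[CH:7]=[C:4](C)C>>COC[C@@H:7]1[CH:6]=[N:2][CH2:5][C:4]1(C)C`.

The step drawn here, read from left to right, is a 1,3-dipolar cycloaddition of a nitrile ylide to an alkene.

Partner A is `[CH:6]#[N+:2][CH2-:5]`, which bears N2, C5 and C6, and partner B is `COC[CH:7]=[C:4](C)C`, which bears C4 and C7.

Reading the drawing: C7 carries the methoxymethyl group and C4 carries two methyl groups. N2 sits between C5 and C6 in partner A, with a formal positive charge on N2 and a formal negative charge on C5. Two bonds form, C6-C7 and C5-C4. The C7-C4 double bond drops to a single bond. The product has a five-membered ring.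

Now the forecast. The forecaster reasoned that partner B would be electron-rich with no withdrawing group on its double bond. It reasoned that partner A would then act mainly through a low-lying empty orbital centred on C6. The filled pi orbital of partner B should be larger at C7, and those two ends should find each other first. The forecaster expected C6-C7 to be well along at the saddle point. It thought the two methyl groups on C4 would get in the way and that the orbital match would be weaker there. So C5-C4 should lag far behind and still be long at the saddle point.

For the barrier, the forecaster reasoned that partner A should be very reactive and need little distortion. The forecaster expected the methyl groups on C4 and the unactivated double bond to raise the cost somewhat. The forecaster judged that these two points should fix the barrier above the pre-reaction complex. The forecaster reasoned that the step would release much energy as two sigma bonds form, so the transition state should come early.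

On to the calculation. The frontier orbitals come up front: it places the HOMO of partner A at -5.8 eV at B3LYP-D3(BJ)/def2-SVP and the LUMO of partner A at -0.5 eV at B3LYP-D3(BJ)/def2-SVP. Next to them stand the HOMO of partner B at -6.5 eV at B3LYP-D3(BJ)/def2-SVP and the LUMO of partner B at 0.2 eV at B3LYP-D3(BJ)/def2-SVP. Across the two partners, the gap from the HOMO of partner A to the LUMO of partner B at B3LYP-D3(BJ)/def2-SVP, 6.0 eV, and the gap from the HOMO of partner B to the LUMO of partner A at B3LYP-D3(BJ)/def2-SVP, 6.1 eV, are about the same.

Now the path itself. The path has a single stage. Its saddle point has a single imaginary frequency of 408i cm-1.

Convention for the energies from here on: here the level is ωB97M-V/def2-TZVP//B3LYP-D3(BJ)/def2-SVP in the gas phase, energies are told in electronic energy and a barrier is measured from the complex of the two partners, save where something else is named. The climb to the saddle point comes out as a barrier of 14.3 kcal/mol at ωB97M-V/def2-TZVP//B3LYP-D3(BJ)/def2-SVP in the gas phase, in electronic energy, above the complex of the two partners. The blind forecast of 11.0 kcal/mol for the barrier in electronic energy above the complex of the two partners at ωB97M-V/def2-TZVP//B3LYP-D3(BJ)/def2-SVP in the gas phase lies 3.3 kcal/mol under the calculated value. For the whole step, the calculation has a -70.9 kcal/mol reaction energy at ωB97M-V/def2-TZVP//B3LYP-D3(BJ)/def2-SVP in the gas phase, in electronic energy, between the minima at the two ends of the path.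

Geometry next, one new bond at a time. The optimised saddle point has C6-C7 measuring 2.39 Å at the transition state. The forecast of 2.20 Å for C6-C7 is 0.19 Å shorter than the calculated value. The second new bond in that structure appears as C5-C4 measuring 2.48 Å. The forecast of 2.70 Å for C5-C4 is 0.22 Å longer than the calculated value. Side by side, C5-C4 at the transition state, 2.48 Å, is longer than C6-C7, 2.39 Å. For scale, the path ends with C6-C7 measuring 1.52 Å at the product end of the path and C5-C4 measuring 1.56 Å.

The motion across the saddle point is worth writing down too. C6-C7 makes up 46% of the stretching of the two forming bonds in the imaginary mode, and C5-C4 makes up 54% of the stretching of the two forming bonds in the imaginary mode.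

One definition for the electronic side: the charges are IAO charges and the bond orders are of Wiberg's kind, in the IAO basis, at B3LYP-D3(BJ)/def2-SVP. Charges next: the path starts with C6 with a charge of -0.21 e at the reactant end of the path, and the saddle point has C6 with a charge of -0.10 e at the transition state. At the other end of partner A, the path starts with C5 with a charge of -0.29 e at the reactant end of the path, and the saddle point has C5 with a charge of -0.24 e at the transition state.

Now how far the bonds have come. The saddle point has C6-C7 with a bond order of 0.25 and C5-C4 with a bond order of 0.24. Inside the partners there is C7-C4 with a bond order of 1.60 and N2-C5 with a bond order of 1.44. C6-C7 stands at 25% of its change in bond order, and C5-C4 stands at 24% of its change in bond order. C6-C7 and C5-C4 are about equally far along at the transition state. The two forming bonds have made 25% of their change in bond order on average at the transition state. The blind forecast that the transition state would be early holds: the transition state is early.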